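`C[CH:3]1[CH2:7][C-:9]=[NH+:6][CH:8]1O`

I start with the ring in which the bonds change. At the saddle point the reacting atoms C3, C7, C9, N6 and C8 form a ring of five atoms. The reactant is `C[CH:3]1[CH2:7][C-:9]=[NH+:6][CH:8]1O`. It carries a formal negative charge on C9 and a formal positive charge on N6. C3 bears a methyl group. C8 bears a hydroxyl group.

Now I walk round the ring. C3-C7 breaks. C8-N6 breaks. That cuts the ring into two fragments. One fragment keeps C7, C9 and N6 and becomes `[C:9](=[NH:6])=[CH2:7]`. In it C7-C9 rises to a double bond. The other fragment keeps C3 and C8 and becomes `C/[CH:3]=[CH:8]/O`. In it C8-C3 rises to a double bond. Two bonds break, and the formal charges are gone in the products. That is the step.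

The saddle point and the minima on both sides were optimised at B3LYP-D3(BJ)/def2-SVP. The other levels are single points on those geometries. What do I still want to know? How high is the barrier? How much does the number move when I go to another level? Which way does it move?

I fix the convention before any energy: unless something else is named, an energy here is an electronic energy at B3LYP-D3(BJ)/def2-SVP in the gas phase, and a barrier is counted from the minimum at the reactant end of the path.

Shifts come before absolute values. I take the levels one after another. Set against B3LYP-D3(BJ)/def2-SVP, M06-2X/def2-TZVP//B3LYP-D3(BJ)/def2-SVP raises the barrier, counted from the minimum at the reactant end of the path, by 7.3 kcal/mol, both in electronic energy in the gas phase. Next level. Set against B3LYP-D3(BJ)/def2-SVP, ωB97M-V/def2-TZVP//B3LYP-D3(BJ)/def2-SVP raises the barrier, counted from the minimum at the reactant end of the path, by 9.8 kcal/mol, both in electronic energy in the gas phase.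

Now the barriers themselves, in the same order of levels. For this ring opening, the barrier in electronic energy above the minimum at the reactant end of the path in the gas phase, always with the saddle point and the minima on both sides as optimised at B3LYP-D3(BJ)/def2-SVP, comes to 39.3 kcal/mol at B3LYP-D3(BJ)/def2-SVP, 46.5 kcal/mol at M06-2X/def2-TZVP and 49.1 kcal/mol at ωB97M-V/def2-TZVP.

The reaction energies get their own turn. How do the two ends of the path compare? At the geometry's own level I find a 2.6 kcal/mol reaction energy in electronic energy between the minima at the two ends of the path at B3LYP-D3(BJ)/def2-SVP in the gas phase. The next level yields a 5.0 kcal/mol reaction energy in electronic energy between the minima at the two ends of the path at M06-2X/def2-TZVP//B3LYP-D3(BJ)/def2-SVP in the gas phase. The final single points come out as an 8.0 kcal/mol reaction energy in electronic energy between the minima at the two ends of the path at ωB97M-V/def2-TZVP//B3LYP-D3(BJ)/def2-SVP in the gas phase.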